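`C[C:8]1=[N+:3]([O-:5])CCC1.CS[C:1]#[C:6]C>>CS[C:1]1=[C:6](C)[O:5][N:3]2CCC[C@:8]21C`

`C[C:8]1=[N+:3]([O-:5])CCC1.CC[C:1]#[C:6]C>>CC[C:1]1=[C:6](C)[O:5][N:3]2CCC[C@@:8]21C`

The two reactions shown share their class: either one, taken from left to right as drawn, is a 1,3-dipolar cycloaddition of a nitrone to an alkyne.

One swap separates the two drawings: the methylthio member has a methylthio group on C1 of the alkyne, where the ethyl member has an ethyl group. On the left-hand side of each arrow stand two separate molecules, the cyclic nitrone and the alkyne. The nitrone is a five-membered ring holding N3 and C8, with a methyl group on C8, a double bond C8-N3, and O5 on N3; N3 carries the plus charge, O5 the minus charge. The alkyne has its triple bond between C1 and C6, and C6 bears a methyl group. On the right-hand side stands one molecule. Two new bonds are there in both reactions: C8-C1 and O5-C6. They close a new five-membered ring of C1, C6, O5, N3 and C8, fused to the original ring along C8-N3. C8-N3 drops to a single bond, C1-C6 is a double bond on the right, and the two formal charges are gone. The changed group sits directly on C1 on both sides, an atom whose bonds change: an alkyne carbon on the left, a ring carbon on the right.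

What is compared throughout is the electronic reaction energy in the gas phase; lower means more negative or less positive, and a lower member is named only where the two differ by more than 1.0 kcal/mol; the same structures, those optimised at B3LYP-D3(BJ)/def2-SVP, are used at both levels; both reaction energies are defined alike: the difference between the separate, relaxed molecules of the two sides, with the left-hand side subtracted.

At B3LYP-D3(BJ)/def2-SVP, -48.7 kcal/mol is computed as the reaction energy of the methylthio member, -43.8 kcal/mol as that of the ethyl member: the methylthio member is lower in reaction energy by 4.9 kcal/mol.

The reaction energies at B3LYP-D3(BJ)/def2-TZVP are -40.8 kcal/mol (the methylthio member) and -36.4 kcal/mol (the ethyl member), so that the methylthio member lies 4.4 kcal/mol lower.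

The difference, the ethyl member's reaction energy less the methylthio member's, is what a formal exchange would cost or give: the ethyl member's reaction forwards together with the methylthio member's backwards.

On going from B3LYP-D3(BJ)/def2-SVP to B3LYP-D3(BJ)/def2-TZVP the reaction energy of the methylthio member shifts by +7.9 kcal/mol, the one of the ethyl member by +7.4 kcal/mol; the difference between the two changes by 0.5 kcal/mol, from +4.9 kcal/mol to +4.4 kcal/mol.

In this class, where 482 pairs of 461 reactions are counted, the median sizes are 7.5 kcal/mol for the shift of a reaction energy and 0.6 kcal/mol for the change of a difference; in eight pairs out of ten the change stays at 1.1 kcal/mol or less; 315 pairs can be ranked at B3LYP-D3(BJ)/def2-SVP, and at B3LYP-D3(BJ)/def2-TZVP the ranking is unchanged in 285, reversed in none and lost, as too close, in 30; this pair is one of the pairs counted for the class.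

For a pair of the class that was not counted, the difference at B3LYP-D3(BJ)/def2-SVP is kept as the estimate at B3LYP-D3(BJ)/def2-TZVP, with 1.1 kcal/mol either way covering eight cases out of ten; of the 315 ranked pairs the ranking survives in 285; for a single reaction energy the median shift is 7.5 kcal/mol: at least twice a difference's 0.6 kcal/mol; what is measured is the change of level, not the error of either level.

This pair's own difference changes by 0.5 kcal/mol between the two settings, within the rule's 1.1 kcal/mol; the methylthio member stays the lower member, at B3LYP-D3(BJ)/def2-SVP and at B3LYP-D3(BJ)/def2-TZVP.

How often such an estimate holds was counted on some computed cases of the class; for further cases it may hold less often.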